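Notes to self. Start at the reactant end of the path, where everything stands as drawn on the left of this reaction: `C[C:4](=O)[O:3]/[C:6](C)=[C:7](/c1cccnc1)[C:2](C(F)(F)F)=[O:9]>>C[C:4](=O)[O:9]/[C:2](C(F)(F)F)=[C:7](/c1cccnc1)[C:6](C)=[O:3]`.

On the left, C4 is the carbonyl carbon of an acetyl group, and its single bond to O3 makes the ester link. O3 is bonded to C6, which also carries a methyl group and is double-bonded to C7. C7 carries the pyridine ring and C2. C2 carries the trifluoromethyl group and is double-bonded to O9. So the chain O3, C6, C7, C2, O9 has an oxygen at each end, and C4 is attached at O3 alone.

As drawn, from left to right, this step is a 1,5-shift of an acyl group between the two oxygens of an enol ester of a 1,3-dicarbonyl compound.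

Now the right-hand side against the left: O9-C4 forms and O3-C4 breaks, so the acetyl group moves to O9. Within the chain, C6-O3 rises to a double bond, C7-C6 drops to a single bond, C2-C7 rises to a double bond and O9-C2 drops to a single bond. The methyl group stays on C6, the trifluoromethyl group on C2 and the pyridine ring on C7. So the ester oxygen on the right is attached to the carbon with the trifluoromethyl group, and the ketone carbon on the right is the one with the methyl group.

Two conventions for everything below. What follows is electronic energy at B3LYP-D3(BJ)/def2-SVP in the gas phase wherever nothing else is named, with each barrier counted from the minimum at the reactant end of the path. Also, the bond orders are of Wiberg's kind, in the IAO basis and the charges are IAO charges.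

C4 is the atom to watch. Its bonds to O9 and O3 get noted at each stop on the path. For the pair O9-C4 and O3-C4, at 2% of the stretch of the path in which the bonds change the electronic energy at B3LYP-D3(BJ)/def2-SVP in the gas phase is 2.6 kcal/mol above the minimum at the reactant end of the path, with O9-C4 at 2.36 Å (bond order 0.05), O3-C4 at 1.42 Å (0.89).

Where does the transition state lie? The transition state comes at 51% of the stretch of the path in which the bonds change. Judged by how far the bond changes have come, the transition state is central. And how do the two bonds at C4 stand there? At 51% of the stretch of the path in which the bonds change the electronic energy at B3LYP-D3(BJ)/def2-SVP in the gas phase is 13.1 kcal/mol above the minimum at the reactant end of the path, with O9-C4 at 1.77 Å (bond order 0.44), O3-C4 at 1.77 Å (0.44).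

How high is the barrier? The climb comes out as a barrier in electronic energy above the minimum at the reactant end of the path at B3LYP-D3(BJ)/def2-SVP in the gas phase that comes to 13.1 kcal/mol. Beside it goes a barrier in electronic energy above the minimum at the reactant end of the path at ωB97M-V/def2-TZVP//B3LYP-D3(BJ)/def2-SVP in the gas phase that comes to 15.3 kcal/mol. The path has a single stage.

Back to C4, with O9-C4 and O3-C4 in view again: at 99% of the stretch of the path in which the bonds change the electronic energy at B3LYP-D3(BJ)/def2-SVP in the gas phase is 3.0 kcal/mol above the minimum at the reactant end of the path, with O9-C4 at 1.42 Å (bond order 0.89), O3-C4 at 2.40 Å (0.05).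

The point at 99% of that stretch is not the path's end: its energy stands 2.1 kcal/mol above the minimum at the product end of the path. The step carries a reaction energy in electronic energy between the minima at the two ends of the path at B3LYP-D3(BJ)/def2-SVP in the gas phase that comes to 0.9 kcal/mol.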